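The groups at the reacting atoms can be read straight off the drawing, `Cc1cccc(-[n:1]2[n:3][c:9](C)[o:7][c:5]2=O)c1>>Cc1cccc([N-:1][N+:3]#[C:9]C)c1.O=[C:5]=[O:7]`: N1 carries a phenyl ring with a methyl group meta to the attachment point, C9 carries a methyl group, and C5 carries a carbonyl oxygen. The step drawn here, read from left to right, is a loss of carbon dioxide from a 1,3,4-oxadiazol-2(3H)-one to a nitrile imine. On the left stands one molecule, built on a five-membered ring that holds two nitrogens, two carbons and one oxygen. Going round it, N1 is bonded to N3, N3 to C9 by the ring's carbon-nitrogen double bond, C9 to O7, O7 to C5, and C5 back to N1. On the right stand two molecules. One is the nitrile imine `C[C:9]#[N+:3][N-:1]c1cccc(C)c1`, an open chain running from C9 through N3 to N1, with a formal plus charge on N3 and a formal minus charge on N1. The other is carbon dioxide, `O=[C:5]=[O:7]`, made of C5, O7 and the former carbonyl oxygen. Two bonds break: C9-O7 and N1-C5. No bond joins atoms that were apart on the left. C9-N3 is drawn as a triple bond on the right, and C5-O7 rises to a double bond. The geometries come from B3LYP-D3(BJ)/def2-SVP and stay the same at both levels; electronic energies in the gas phase are used throughout; each reaction energy is taken between the separate, relaxed molecules of the two sides. The reaction energy of this step is 45.0 kcal/mol at B3LYP-D3(BJ)/def2-SVP, 38.1 kcal/mol at B3LYP-D3(BJ)/def2-TZVP, a shift of -6.9 kcal/mol. Over 111 counted steps of this class, the median shift is -7.5 kcal/mol, with eight of ten between -7.9 kcal/mol and -6.9 kcal/mol; this step is among those counted and lies at the upper end of that span. With a further step of this class in hand, the estimate of the reaction energy at B3LYP-D3(BJ)/def2-TZVP is the value at B3LYP-D3(BJ)/def2-SVP less 7.5 kcal/mol, with a margin of 0.6 kcal/mol, that span's farthest reach from its median; what the margin covers is the shift's spread among the counted steps, not the error of either level. For this step the rule yields 45.0 kcal/mol less 7.5 kcal/mol, that is 37.5 kcal/mol; the calculation at B3LYP-D3(BJ)/def2-TZVP has 38.1 kcal/mol; the difference, 0.6 kcal/mol, is inside the margin.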